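`c1ccc([N+:2](=[CH2:8])[O-:3])cc1.C[C:4]#[C:7]Br>>C[C:4]1=[C:7](Br)[CH2:8][N:2](c2ccccc2)[O:3]1`

`CC[N+:2](=[CH2:8])[O-:3].C[C:4]#[C:7]Br>>CC[N:2]1[CH2:8][C:7](Br)=[C:4](C)[O:3]1`

As drawn, from left to right, either reaction is a 1,3-dipolar cycloaddition of a nitrone to an alkyne.

The single change between the two drawings is the group on N2: a phenyl ring in the phenyl member, an ethyl group in the ethyl member. Everything else is common to both. Each nitrone is a chain of three atoms, C8, N2 and O3: C8 is a methylene end double-bonded to N2, N2 carries the formal positive charge, and O3 carries the formal negative charge. The partner in both reactions is an alkyne with a methyl group on C4 and a bromine on C7. C8-C7 and O3-C4 are the two new bonds. Neither reaction breaks a bond. C8-N2 drops to a single bond, and C7-C4 drops from the triple bond of the alkyne to the double bond of the ring. The varied group sits directly on N2, the middle atom of the chain. N2 takes no new bond itself; its neighbours C8 and O3 are the atoms that do. The product in each case is a neutral five-membered ring running O3, N2, C8, C7, C4. C4 keeps its methyl group, C7 its bromine, and N2 its phenyl or ethyl group.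

Both members' barriers are counted from the separated molecules; one set of geometries, from B3LYP-D3(BJ)/def2-SVP, serves both levels; the numbers compared are electronic energies in the gas phase; which barrier is the lower is said only for gaps over 1.0 kcal/mol.

At B3LYP/def2-SVP one finds a barrier of 11.8 kcal/mol for the phenyl member and of 14.9 kcal/mol for the ethyl member; the gap is 3.1 kcal/mol, and the lower barrier is the phenyl member's.

At B3LYP-D3(BJ)/def2-SVP the calculation gives 4.5 kcal/mol for the phenyl member and 7.2 kcal/mol for the ethyl member; the phenyl member's is the lower by 2.7 kcal/mol.

Between B3LYP/def2-SVP and B3LYP-D3(BJ)/def2-SVP the two barriers move by -7.3 kcal/mol (the phenyl member) and -7.7 kcal/mol (the ethyl member); the ethyl member's barrier less the phenyl member's makes a gap of +3.1 kcal/mol before the change and of +2.7 kcal/mol after, a move of 0.4 kcal/mol.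

With 266 pairs of 274 reactions of this class counted, a single barrier moves by a median of 7.4 kcal/mol, the gap of a pair by a median of 0.6 kcal/mol, signs left aside; eight of ten gaps keep within 1.1 kcal/mol; the order that is called at B3LYP/def2-SVP, in 181 pairs, stands at B3LYP-D3(BJ)/def2-SVP in 157, is turned round in 2 and is too close to call in 22; this pair is one of those counted.

With a further pair of the class in view, the gap at B3LYP/def2-SVP stands for the gap at B3LYP-D3(BJ)/def2-SVP, give or take 1.1 kcal/mol in eight cases of ten; the barriers themselves move at least twice as far: 7.4 kcal/mol in the median against 0.6 kcal/mol; the 1.1 kcal/mol comes from the spread of the gaps' moves and holds nothing of the error of either level.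

Worked on this pair: a move of 0.4 kcal/mol, within the 1.1 kcal/mol that eight of ten keep; the phenyl member has the lower barrier at B3LYP/def2-SVP and at B3LYP-D3(BJ)/def2-SVP alike: the order holds.

How often such an estimate holds was counted on some computed cases of the class; for further cases it may hold less often.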